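`[CH:8](COc1[c:1]c([C@H](C)c2c(cccc2Cl)Cl)nc(n1)SC1CCCC1)=[CH2:2]`

A: How close does C2 stand to C1 at the transition state, and what does that closure cost?

B: Show me the structures.

A: The reaction as drawn is `[CH:8](COc1[c:1]c([C@H](C)c2c(cccc2Cl)Cl)nc(n1)SC1CCCC1)=[CH2:2]>>C1CC(Sc2nc3OC[CH:8][CH2:2][c:1]3c(n2)[C@@H](c2c(Cl)cccc2Cl)C)CC1`. Read left to right, the step is a six-membered ring closure by an aryl radical onto an allyl group.

B: Which bonds change between the two sides?

A: C2-C1 forms. C1 is the radical carbon of the ring with two nitrogens, and C2 is the terminal methylene carbon of the allyl group. C2-C8 turns into a single bond, and C8 carries the radical in the product.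

B: What sits next to C1?

A: One ring neighbour bears the oxygen that ties the allyl group to the ring. The other bears the side chain with the methine carbon and the dichlorophenyl group. The sulfur with its cyclopentyl group sits on the carbon between the two nitrogens.

B: How long is the forming bond at the saddle point, and what has become of C2-C8 there?

A: The transition state has C2-C1 of length 2.29 Å at the transition state and a C2-C8 distance of 1.35 Å at the saddle.

B: And the two sides?

A: Beside those stand a C2-C8 distance of 1.32 Å at the start of the path and a C2-C8 distance of 1.48 Å at the product end. The new bond shows C2-C1 of length 1.51 Å at the end of the path.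

B: How high does the barrier lie?

A: OrbMol v2 (a neural network potential) gave geometries and energies. For the energies, gas-phase free energy (298 K and 1 atm, low modes treated after Grimme) is meant, measured from the reactant-side minimum. The closure has a barrier of 8.2 kcal/mol. The barrier is that of a single starting conformer.

B: Where does the step finish?

A: The computation returns a reaction energy that comes to -32.3 kcal/mol from start to end of the path. The potential was trained to match ωB97M-V with def2-TZVPD.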